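`C[C:6]1(C)[C:9](=O)[O:1][C@H:2]1c1ccccc1F`

In the reactant, C6 carries two methyl groups and no hydrogen, and it is bonded to C9, the carbonyl carbon of a lactone, and to C2. C2 carries one hydrogen and a benzene ring with a fluorine atom ortho to the point of attachment, and it is the single stereocentre of the molecule. O1 is the ring oxygen, joined to both C9 and C2. The lactone ring is four-membered, a beta-lactone. The reaction as drawn is `C[C:6]1(C)[C:9](=O)[O:1][C@H:2]1c1ccccc1F>>C[C:6](C)=[C:9]=O.Fc1ccccc1[CH:2]=[O:1]`. One molecule gives two, `C[C:6](C)=[C:9]=O` and `[O:1]=[CH:2]c1ccccc1F`, and neither side bears a formal charge. Comparing the two sides, C6-C2 breaks and O1-C9 breaks. These two bonds share no atom, so the ring comes apart into two fragments, one holding C6 and C9, the other holding C2 and O1. In the fragment with the methyl groups, C6-C9 rises to a double bond. C9 also keeps its carbonyl oxygen, so it ends with two double bonds, and the fragment is a ketene. In the other fragment, C2-O1 rises to a double bond, which makes an aldehyde. C2 keeps its hydrogen and the fluorinated benzene ring, so it now carries three substituents, and the stereocentre of the reactant is gone. The ring oxygen O1 becomes the aldehyde oxygen, and the two oxygen atoms of the lactone end up in different molecules. Two bonds break and none forms: every bond between labelled atoms in the products already stands in the ring of the reactant. The bonds to the methyl groups, to the hydrogen and to the benzene ring stay as drawn, and the fluorine stays on its ring carbon. How high is the barrier to this cleavage? No structure was relaxed in a solvent: each number there rests on single points at the gas-phase geometries and is set against the gas phase; energies are electronic, at B3LYP-D3(BJ)/def2-SVP, the barrier counted from the minimum at the reactant end of the path; 0.5 kcal/mol or less counts as about the same. For the cleavage of the lactone the calculation gives a barrier of 53.0 kcal/mol in the gas phase. Acetonitrile raises the barrier by 0.4 kcal/mol in the conductor-like model and raises it by 0.9 kcal/mol in SMD: the first counts as about the same as in the gas phase. Toluene raises the barrier by 0.3 kcal/mol in the conductor-like model and raises it by 0.5 kcal/mol in SMD: both count as about the same as in the gas phase. In the conductor-like model the barrier comes out about the same in acetonitrile and in toluene: 0.1 kcal/mol apart. Charges are IAO charges. The labelled atoms are C6, C9, O1 and C2, the ring atoms of the lactone as drawn; C6-C2 and O1-C9 break at them, and C6-C9 and C2-O1 rise to double bonds. At the transition state the labelled atoms bear 0.14 e more charge, signs aside, than at the reactant end of the path. Of every 100 steps computed alike whose labelled atoms bear over 0.10 e more charge, signs aside, at the transition state, acetonitrile in the conductor-like model lowers the barrier in 64, leaves it about the same in 21 and raises it in 15: this step is one of the 21 with about the same barrier; in SMD acetonitrile raises this step's barrier. B3LYP-D3(BJ)/def2-SVP puts this step's gas-phase barrier too low: on the same geometries ωB97M-V/def2-TZVP gives 61.3 kcal/mol.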